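Study notes on one step, forecast against calculation. The forecaster had the structures, the bonds that change, the level, the medium and the question in front of it. It had no number from the calculation, so everything in its reasoning comes from the drawings.

The reaction as drawn: `C/[CH:1]=[CH:7]/N.[H]/[N:8]=[CH:2]\N>>C[CH:1]1[CH:2](N)[NH:8][CH:7]1N`. Partner A is `C/[CH:1]=[CH:7]/N`, which bears C1 and C7, and partner B is `[H]/[N:8]=[CH:2]\N`, which bears C2 and N8. Reading the drawing: C1 carries the methyl group and C7 carries an amino group. C2 carries an amino group and is joined to N8, which carries one hydrogen. Two bonds form, C1-C2 and C7-N8. C7-C1 drops to a single bond and C2-N8 drops to a single bond. The product is a four-membered ring that holds C1, C2, N8 and C7.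

Now the forecaster's route. The forecaster reasoned that closing two double bonds across four centres would be electronically unfavorable. It expected the amino group on C7 to push electron density onto C1, and it reasoned that C1 would be the nucleophilic end. The forecaster thought that the two nitrogens around C2 would make C2 the electrophilic centre. It expected N8 to be the nucleophilic partner for the second bond. The forecaster pictured C1 reaching toward C2, with C7-N8 developing only from there. It expected the C1-C2 distance to be short at the transition state and the C7-N8 distance to stay long.

For the barrier, the forecaster reasoned that the orbital problem would have to be circumvented through charge separation. It argued that the gas phase would offer no solvent to stabilize that separation. The forecaster assumed that the four-membered ring would add to the barrier as well. It judged that the amino groups would lower the barrier without making the step easy. For the overall look, it pictured product-like character in the C1-C2 bond and reactant-like character in the C7-N8 bond, and it concluded that the transition state would be central.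

Now the calculation, starting with the shape of the path. The path runs in one stage. The optimised saddle point has C1-C2 at 2.05 Å at the transition state. The forecast of 2.05 Å for C1-C2 is exactly the calculated value and counts as a hit. For the other new bond, the same structure has C7-N8 at 2.12 Å. The forecast of 2.45 Å for C7-N8 is 0.33 Å longer than the calculated value. The finished ring has C1-C2 at 1.57 Å at the product end of the path and C7-N8 at 1.48 Å.

How high is the saddle point? Unless something else is named, an energy here is an electronic energy at M06-2X/def2-TZVP on geometries from B3LYP-D3(BJ)/def2-SVP in the gas phase, and a barrier is counted from the complex of the two partners. In the calculation, with the saddle point and the minima on both sides kept as optimised at B3LYP-D3(BJ)/def2-SVP, the barrier in electronic energy above the complex of the two partners in the gas phase comes to 59.4 kcal/mol at B3LYP-D3(BJ)/def2-SVP, 59.7 kcal/mol at ωB97M-V/def2-TZVP and 60.0 kcal/mol at M06-2X/def2-TZVP. The blind forecast of 33.0 kcal/mol for the barrier in electronic energy above the complex of the two partners at M06-2X/def2-TZVP//B3LYP-D3(BJ)/def2-SVP in the gas phase lies 27.0 kcal/mol under the calculated value. For the step as a whole, the calculated figure is a reaction energy of -0.4 kcal/mol in electronic energy between the minima at the two ends of the path at M06-2X/def2-TZVP//B3LYP-D3(BJ)/def2-SVP in the gas phase.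

What do the two molecules pay to reach that geometry? Partner A needs 15.8 kcal/mol of electronic energy to distort partner A into its transition-state shape at B3LYP-D3(BJ)/def2-SVP in the gas phase. Partner B needs 16.9 kcal/mol of electronic energy to distort partner B into its transition-state shape at B3LYP-D3(BJ)/def2-SVP in the gas phase. The distorted pair then has an electronic interaction energy of 16.9 kcal/mol between the two distorted partners at the transition state at B3LYP-D3(BJ)/def2-SVP in the gas phase.

Next, the frontier orbitals. Partner A has the HOMO of partner A at -5.3 eV at B3LYP-D3(BJ)/def2-SVP and the LUMO of partner A at 1.3 eV at B3LYP-D3(BJ)/def2-SVP. Partner B has the HOMO of partner B at -6.5 eV at B3LYP-D3(BJ)/def2-SVP and the LUMO of partner B at 1.1 eV at B3LYP-D3(BJ)/def2-SVP. The gap from the HOMO of partner A to the LUMO of partner B at B3LYP-D3(BJ)/def2-SVP, 6.3 eV, is smaller than the gap from the HOMO of partner B to the LUMO of partner A at B3LYP-D3(BJ)/def2-SVP, 7.8 eV.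

Now the electrons at the saddle point, with one note on bookkeeping: bond orders are Wiberg bond orders in the IAO basis and charges are IAO charges, at B3LYP-D3(BJ)/def2-SVP. On charge, partner A has given up 0.12 e of charge at the transition state, and partner B has taken up 0.12 e of charge at the transition state. The two new bonds stand at a bond order of 0.42 for C1-C2 at the transition state and a bond order of 0.33 for C7-N8. The two bonds drawn double in the partners stand at a bond order of 1.15 for C7-C1 and a bond order of 1.26 for C2-N8.

How far along is the step at this point? C1-C2 has covered 45% of the way to its product bond order, and C7-N8 has covered 34% of the way to its product bond order. The two forming bonds have made 39% of their change in bond order on average. The blind forecast that the transition state would be central does not hold: the saddle point is early.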